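How far along its path does the saddle point of the step `C[C@@:9]1(c2ncco2)[CH2:6][C:2](=O)[O:5]1>>C[C:9](c1ncco1)=[O:5].O=[C:2]=[CH2:6]` lie, and where does that place this step among the steps of its class?

Start with what sits on the reacting atoms. C9 carries two groups beyond its ring bonds: a methyl group and an oxazole ring, the oxazole being attached through the carbon that stands between its ring nitrogen and its ring oxygen. C9 thus has four different neighbours, namely O5, C6, the methyl carbon and the oxazole carbon, and it is drawn as a stereocentre. It carries no hydrogen. Next to C9 stands C6, a methylene carbon with two hydrogens and no other substituent, bonded to C9 and C2. C2 is a carbonyl carbon: it holds a doubly bonded oxygen outside the ring, and its two further bonds run to C6 and O5. O5 is the ring oxygen, bonded to C2 and C9 and bearing nothing else.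

The reactant `C[C@@:9]1(c2ncco2)[CH2:6][C:2](=O)[O:5]1` holds one four-membered ring and one five-membered ring. The four-membered ring is a cyclic ester. Its atoms, in sequence, are C9, C6, C2 and O5.

The step drawn here, read from left to right, is a [2+2] cycloreversion of a beta-lactone to a ketene and a carbonyl compound.

The two products stand on the right of the arrow. `C[C:9](=[O:5])c1ncco1` is a methyl ketone: its carbonyl carbon is C9, which still carries the methyl group and the oxazole ring, and its carbonyl oxygen is O5. `[CH2:6]=[C:2]=O` is the ketene, with C6 as its methylene end and C2 as the carbon that keeps the oxygen it held in the reactant.

Two bonds of the four-membered ring break: C6-C9 breaks, and O5-C2 breaks. These two bonds share no atom. The other two ring bonds remain: C6-C2 rises to a double bond, and C9-O5 rises to a double bond. The pair C9 and O5 ends up in the ketone, and the pair C6 and C2 ends up in the ketene. The oxazole ring and the methyl group keep all their bonds as drawn on both sides of the arrow.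

How far have C6-C9 and O5-C2 come at the saddle point, and how does that stand beside the reaction energy?

Counted from the minimum at the reactant end of the path, the energies are electronic, at B3LYP-D3(BJ)/def2-SVP in the gas phase; how far a bond has come is measured by the share made of its change in Wiberg bond order from end to end of the path. 48.7 kcal/mol is the barrier, +19.2 kcal/mol the reaction energy. At the saddle point C6-C9 measures 2.42 Å (bond order 0.28) and O5-C2 measures 1.62 Å (bond order 0.60). 57%: so far, on the mean, the two breaking bonds have come at the saddle point; over 143 steps of the class, computed alike, the median is 62%, and the middle eight tenths run from 55% to 68%: this step lies inside that span. Cut in two at their median reaction energy, +25.4 kcal/mol, these steps part so: the less uphill half has its saddle points at a median of 57%, the other half at 65%: in this class the bonds have come less far at the saddle points of the less uphill steps; this step is of the less uphill half. Beside two other classes computed alike, from the most downhill on, each with its median reaction energy and the median of how far the bonds have come at its saddle points: a 1,3-dipolar cycloaddition of a nitrone to an alkyne, 223 steps: -43.3 kcal/mol, 31%; a hetero-Diels-Alder reaction of a heterodiene with an alkene, 165 steps: -29.0 kcal/mol, 35%; this step's class, 143 steps: +25.4 kcal/mol, 62%. On the same geometries the more reliable ωB97M-V/def2-TZVP gives this step a barrier of 56.9 kcal/mol. For steps of this kind ωB97M-V/def2-TZVP puts the reaction energy about 3 kcal/mol higher than B3LYP-D3(BJ)/def2-SVP does, which would make it about +22 kcal/mol for this step. At ωB97M-V/def2-TZVP the median reaction energy for this step's class would be about +28 kcal/mol in place of +25.4 kcal/mol.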